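The forecaster saw the structures, the bonds that change, the level of theory, the medium and the question, and it saw no number of the calculation. The reaction as drawn is `N#Cc1ccc([C:9]2=[C:1](Cl)[CH2:5][C:3](=[O:2])[CH2:6]2)cc1>>N#Cc1ccc([C:9]([C:1](Cl)=[CH2:5])=[CH2:6])cc1.[C-:3]#[O+:2]`. The step drawn here, read from left to right, is a cheletropic loss of carbon monoxide from a cyclic ketone to a diene. The reactant holds a ring of five members: C9, C1, C5, C3 and C6. C1 carries the chlorine, C9 carries the cyanophenyl group, and these two atoms share the ring double bond. C3 is the carbonyl carbon, and it stands between the two methylene groups C5 and C6. As drawn, C5-C3 and C6-C3 break, and C3 leaves with O2 as carbon monoxide. C5-C1 and C9-C6 each rise to a double bond, while C1-C9 drops to a single bond.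

From these structures the forecaster reasoned toward a barrier. The forecaster judged both breaking bonds to be ordinary single bonds between saturated carbons and a carbonyl carbon, with nothing weak to be cut. The forecaster argued that the driving force would lie in the new diene and in the strong triple bond of carbon monoxide. The chlorine on C1 and the cyanophenyl group on C9 should delocalize the developing pi system, and the cyano group should pull electron density into the aryl ring. The forecaster expected these effects to be partly felt at the transition state and to ease the barrier somewhat. The forecaster concluded with one figure for that barrier.

The forecaster then turned to the geometry. The forecaster pictured a concerted event short of perfect synchrony because the two halves of the ring carried different substituents. The forecaster reasoned that the side with the aryl group would gain the most from early double-bond character between C9 and C6. C6-C3 should therefore end up somewhat more stretched than C5-C3. The forecaster assumed that the step would be roughly thermoneutral in electronic energy, with the gain of conjugation balancing the sacrifice of two single bonds. The transition state should then sit about midway along the path.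

The calculation takes up the same questions in turn. What follows is electronic energy at PBE0-D3(BJ)/def2-TZVP on geometries from B3LYP-D3(BJ)/def2-SVP in the gas phase wherever nothing else is named, with each barrier counted from the minimum at the reactant end of the path. The climb from the cyclic ketone is a barrier in electronic energy above the minimum at the reactant end of the path at PBE0-D3(BJ)/def2-TZVP//B3LYP-D3(BJ)/def2-SVP in the gas phase that comes to 60.3 kcal/mol. The blind forecast of 44.0 kcal/mol for the barrier in electronic energy above the minimum at the reactant end of the path at PBE0-D3(BJ)/def2-TZVP//B3LYP-D3(BJ)/def2-SVP in the gas phase lies 16.3 kcal/mol under the calculated value. The step as a whole comes with a reaction energy in electronic energy between the minima at the two ends of the path at PBE0-D3(BJ)/def2-TZVP//B3LYP-D3(BJ)/def2-SVP in the gas phase that comes to 35.6 kcal/mol. At this level the step is more uphill than the roughly thermoneutral one that the forecaster assumed. On the shape of the route, the path has a single stage.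

The ring bond on the chlorine side starts with C5-C3 measuring 1.53 Å at the reactant end of the path, and the saddle point shows C5-C3 measuring 2.15 Å at the transition state. The forecast of 2.15 Å for C5-C3 is exactly the calculated value and counts as a hit. The ring bond on the aryl side starts with C6-C3 measuring 1.53 Å at the reactant end of the path, and the saddle point shows C6-C3 measuring 2.10 Å at the transition state. The forecast of 2.30 Å for C6-C3 is 0.20 Å longer than the calculated value. C5-C3 at the transition state, 2.15 Å, is longer than C6-C3, 2.10 Å.

Lengths give one view of the saddle point, and electron distribution gives another. By bond order is meant the Wiberg bond order in the IAO basis, by charge the IAO charge, at B3LYP-D3(BJ)/def2-SVP. The bond order of C5-C3 at the transition state, 0.39, and that of C6-C3, 0.42, are about the same. The four-carbon framework shows C5-C1 with a bond order of 1.42 at the transition state, C9-C6 with a bond order of 1.38 and C1-C9 with a bond order of 1.34. The departing carbonyl unit has C3-O2 with a bond order of 2.27. The departing carbon carries 0.40 e on C3 at the reactant end of the path and then 0.21 e on C3 at the transition state. Its neighbour C5 carries -0.31 e on C5 at the reactant end of the path and then -0.28 e on C5 at the transition state. Its neighbour C6 carries -0.30 e on C6 at the reactant end of the path and then -0.26 e on C6 at the transition state.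

The last question is how far the two breaking bonds have come. C5-C3 stands at 59% of its change in bond order, and C6-C3 stands at 57% of its change in bond order. At the transition state, C5-C3 and C6-C3 are about equally far along, and along the path C5-C3 and C6-C3 change together. The saddle point has a synchronicity of 0.98 at the transition state. The two breaking bonds have made 58% of their change in bond order on average at the transition state. The blind forecast that the transition state would be central holds: the transition state is central. With the geometries unchanged, a better level, ωB97M-V/def2-TZVP, gives this step a reaction energy of +24.1 kcal/mol.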